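Take the two molecules as drawn and start with the atoms that will react. On the left you have `[O-:5][N+:9]1=[CH:1]CCC1`, a five-membered ring. N9 carries a formal positive charge, O5 is bonded to N9 and carries a formal negative charge, and C1, bearing one hydrogen, is joined to N9 by a double bond. The three other ring atoms are methylene carbons, and one of them stands next to C1. Beside this molecule you have `C[CH:4]=[S:2]`. Here C4 carries a methyl group and one hydrogen, and S2 is joined to C4 by a double bond.

Here is the whole step, with labels on the reacting atoms: `C1C[N+:9]([O-:5])=[CH:1]C1.C[CH:4]=[S:2]>>C[C@H:4]1[O:5][N:9]2CCC[C@H:1]2[S:2]1`. What kind of step is this? The step drawn here, read from left to right, is a 1,3-dipolar cycloaddition of a nitrone to a thiocarbonyl group.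

Now compare the two sides atom by atom, which you can do with a pencil. On the right, C1 is bonded to S2 and O5 is bonded to C4, so two bonds form: C1-S2 and O5-C4. C1-N9 drops to a single bond, and S2-C4 drops to a single bond. The formal charges on N9 and O5 are gone from the drawing. The atoms C4, O5, N9, C1 and S2 make up a new five-membered ring, and it shares N9 and C1 with the old ring. The methyl group stays on C4. At the transition state the reacting atoms form a ring of five atoms in the endo arrangement: the methyl group on C4 points to the side of N9, the middle atom of the dipole.

You have the structures, so let us bring in numbers. For these, unless something else is named, an energy here is an electronic energy at B3LYP-D3(BJ)/def2-SVP in the gas phase, and a barrier is counted from the complex of the two partners. Further, by bond order is meant the Wiberg bond order in the IAO basis.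

Now walk along the path, and keep your eyes on C1 and S2, then on O5 and C4. 24% into the stretch of the path in which the bonds change, the electronic energy at B3LYP-D3(BJ)/def2-SVP in the gas phase stands at 1.8 kcal/mol above the complex of the two partners; C1-S2 is 2.67 Å long (bond order 0.18), O5-C4 is 2.15 Å long (0.27).

Where does the transition state lie? The transition state lies at 40% of the stretch of the path in which the bonds change. How high does it stand? The path has a barrier in electronic energy above the complex of the two partners at B3LYP-D3(BJ)/def2-SVP in the gas phase that comes to 2.5 kcal/mol. Beside it stands a barrier in electronic energy above the complex of the two partners at ωB97M-V/def2-TZVP//B3LYP-D3(BJ)/def2-SVP in the gas phase that comes to 3.1 kcal/mol. How far have the bond changes come at that saddle point? Judged by how far the bond changes have come at the transition state, 34% on average (under 40% early, over 60% late), the transition state is early; the per cent of the stretch says where it lies on the way, which is another measure. The path has a single stage.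

Look once more at S2 on C1 and at O5 on C4. 100% into the stretch of the path in which the bonds change, the electronic energy at B3LYP-D3(BJ)/def2-SVP in the gas phase stands at 12.8 kcal/mol below the complex of the two partners; C1-S2 is 1.98 Å long (bond order 0.85), O5-C4 is 1.46 Å long (0.91). The point at 100% of that stretch is not the path's end: its energy stands 2.1 kcal/mol above the minimum at the product end of the path. The calculation gives a reaction energy in electronic energy between the minima at the two ends of the path at B3LYP-D3(BJ)/def2-SVP in the gas phase that comes to -14.9 kcal/mol.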